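The forecaster had before it the two drawn structures, the list of bonds that change, the level of theory and the medium; it had no energy, no optimised geometry and no charge from the calculation. The whole transformation is `[SH-:6].COC[CH2:4][Br:1]>>COC[CH2:4][SH:6].[Br-:1]`. As drawn, a hydrosulfide anion meets a chain in which a methoxy group, a methylene unit and a second methylene unit bearing bromine are joined in a row. The second methylene carbon is C4, and it carries two hydrogens. Two bonds are at stake: S6-C4 forms and C4-Br1 breaks. The products are a thiol and a free bromide anion, so the formal negative charge passes from sulfur to bromine. To fix the names, partner A is `[SH-:6]`, which bears S6, and partner B is `COC[CH2:4][Br:1]`, which bears Br1 and C4.

The forecaster reasoned that sulfur would approach C4 from the side opposite to bromine. It reasoned that an unbranched primary carbon should offer little resistance to such an approach. The ether oxygen was expected to exert only a mild inductive pull, and the forecaster assumed that it would give no neighbouring-group help. The forecaster judged the anion a soft and polarizable nucleophile, and it thought bromide a good and soft leaving group. From that pairing the forecaster inferred that the barrier should lie near the middle of the range it associated with anionic substitution at primary carbon. It assumed that the complex of the two partners would be only weakly bound in a polar continuum. For the geometry, the forecaster pictured the new bond to sulfur as stretched well beyond its equilibrium length, and it expected the bond to bromine to be elongated as well. The forecaster argued that the release of energy, the good leaving group and the soft nucleophile should pull the transition state toward the reactant side, while it thought that the large radius of sulfur would make the new bond look long. Weighing these, the forecaster concluded that the transition state would be central.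

The optimised structures come next, beginning with the bond to the leaving group. The substrate starts with C4-Br1 measuring 1.99 Å at the reactant end of the path. At the saddle point the calculation finds C4-Br1 measuring 2.45 Å at the transition state, and the forecast of 2.45 Å for C4-Br1 came out exactly right, which counts as a hit. On the sulfur side the same structure has S6-C4 measuring 2.69 Å. For this distance, the forecast of 2.55 Å for S6-C4 came out 0.14 Å too short, which counts as a hit. The finished thiol shows S6-C4 measuring 1.85 Å at the product end of the path. The saddle point carries a single imaginary frequency of 405i cm-1, and in that motion S6-C4 makes up 53% of the stretching of the two forming and breaking bonds in the imaginary mode.

How the electrons are shared at this geometry needs a convention: by bond order is meant the Wiberg bond order in the IAO basis, by charge the IAO charge, at B3LYP-D3(BJ)/ma-def2-SVP (with p functions on hydrogen). The computed structure has a bond order of 0.35 for S6-C4 at the transition state and a bond order of 0.50 for C4-Br1. Expressed as progress, S6-C4 stands at 35% of its change in bond order, while C4-Br1 stands at 47% of its change in bond order. Over the pair, the two forming and breaking bonds have made 41% of their change in bond order on average. Concerning the position of the saddle point on the path, the blind forecast that the transition state would be central holds: this is a central transition state. The charges describe the same passage atom by atom. Sulfur begins as S6 with a charge of -1.04 e at the reactant end of the path and appears at the saddle point as S6 with a charge of -0.78 e at the transition state. Bromine begins as Br1 with a charge of -0.14 e at the reactant end of the path and is found there as Br1 with a charge of -0.59 e at the transition state. Counted by fragment, partner A has given up 0.29 e of charge at the transition state.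

What remains is the height of the saddle point, and for that a convention of energies is required: the level is ωB97M-V/def2-TZVP//B3LYP-D3(BJ)/ma-def2-SVP (with p functions on hydrogen) in a conductor-like polarizable continuum model of acetonitrile and the energies are given in electronic energy, unless something else is named; a barrier is counted from the complex of the two partners; the geometries were optimised in that medium too. Split into contributions of the two fragments, the 0.0 kcal/mol of electronic energy to distort partner A, the 18.4 kcal/mol of electronic energy to distort partner B and the electronic interaction energy of -7.4 kcal/mol between them add up to the barrier of 11.0 kcal/mol in electronic energy above the separated molecules at B3LYP-D3(BJ)/ma-def2-SVP (with p functions on hydrogen) in a conductor-like polarizable continuum model of acetonitrile. Between the two ends, the path has a -27.1 kcal/mol reaction energy in electronic energy between the minima at the two ends of the path at ωB97M-V/def2-TZVP//B3LYP-D3(BJ)/ma-def2-SVP (with p functions on hydrogen) in a conductor-like polarizable continuum model of acetonitrile. From the encounter complex the calculation gives a 16.2 kcal/mol barrier in electronic energy above the complex of the two partners at ωB97M-V/def2-TZVP//B3LYP-D3(BJ)/ma-def2-SVP (with p functions on hydrogen) in a conductor-like polarizable continuum model of acetonitrile. The blind forecast of 14.0 kcal/mol for the barrier in electronic energy above the complex of the two partners at ωB97M-V/def2-TZVP//B3LYP-D3(BJ)/ma-def2-SVP (with p functions on hydrogen) in a conductor-like polarizable continuum model of acetonitrile came out 2.2 kcal/mol too low.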